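Look at the two four-membered rings on the board, `CO[C:7]1=[C:5](OC)[C@@H:3](Oc2ccccc2)[C:2]1=O` and `CO[C:7]1=[C:5](OC)[C@H:3](c2ccco2)[C:2]1=O`. Each has a carbonyl group on C2, a methoxy group on C5 and another on C7, with the double bond drawn between C5 and C7. What differs? Only the group on C3, which also bears a hydrogen: a phenoxy group in one member, a 2-furyl ring in the other. Where does that group sit relative to the reacting atoms? You will find it on C3 itself, an atom that loses a bond: C2-C3 breaks. The ring opens, C2 ends up as the central carbon of a ketene, C2-C7 and C5-C3 rise to double bonds, and C7-C5 drops to a single bond.

What would you forecast from the drawings alone? The forecaster reasoned that the group on C3 should act by donating into the breaking bond. The forecaster thought that an oxygen lone pair directly on C3 would be the strongest donor available here. It expected the oxygen to stabilize the emerging p orbital on C3. The forecaster judged that the 2-furyl ring would donate more weakly through its carbon-carbon pi system. The forecaster concluded that the phenoxy member should have the lower barrier and guessed how wide the gap would be.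

What follows is electronic energy at ωB97M-V/def2-TZVP on geometries from B3LYP-D3(BJ)/def2-SVP in the gas phase wherever nothing else is named, with each barrier counted from the minimum at the reactant end of the path. Start with the direction: the blind forecast that the phenoxy member would have the lower barrier does not hold: the barrier in electronic energy above the minimum at the reactant end of the path at ωB97M-V/def2-TZVP//B3LYP-D3(BJ)/def2-SVP in the gas phase for the phenoxy member, 29.3 kcal/mol, is higher than that for the 2-furyl member, 26.4 kcal/mol. Swap the phenoxy group on C3 for the 2-furyl ring, and the barrier in electronic energy above the minimum at the reactant end of the path at ωB97M-V/def2-TZVP//B3LYP-D3(BJ)/def2-SVP in the gas phase of the 2-furyl member lies 2.9 kcal/mol below that of the phenoxy member. The blind forecast of 4.0 kcal/mol for the gap by which the phenoxy member would lie below the other, both barriers taken in electronic energy above the minimum at the reactant end of the path at ωB97M-V/def2-TZVP//B3LYP-D3(BJ)/def2-SVP in the gas phase, came out 6.9 kcal/mol too large.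

Now turn to the transition states. By bond order is meant the Wiberg bond order in the IAO basis, by charge the IAO charge, at B3LYP-D3(BJ)/def2-SVP. Where on the path do they stand? The transition state is late in both members.

Next, take the two ends of the breaking bond, one atom at a time. At C2 the phenoxy member shows a charge of 0.31 e on C2 at the transition state of the phenoxy member, and the 2-furyl member shows a charge of 0.33 e on C2 at the transition state of the 2-furyl member. And at C3, the atom that carries the change? There, the charge on C3 at the transition state of the phenoxy member, -0.03 e, is more positive than that at the transition state of the 2-furyl member, -0.25 e.

Where does each step end? The reaction energy in electronic energy between the minima at the two ends of the path at ωB97M-V/def2-TZVP//B3LYP-D3(BJ)/def2-SVP in the gas phase for the phenoxy member, 21.1 kcal/mol, is higher than that for the 2-furyl member, 15.2 kcal/mol.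

One more pair of barriers remains for you to set beside the first. The phenoxy member has a 24.2 kcal/mol barrier in electronic energy above the minimum at the reactant end of the path at B3LYP-D3(BJ)/def2-SVP in the gas phase for the phenoxy member. The 2-furyl member has a 20.3 kcal/mol barrier in electronic energy above the minimum at the reactant end of the path at B3LYP-D3(BJ)/def2-SVP in the gas phase for the 2-furyl member.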